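What has to be known first is what sits on the reacting atoms in `C1CC(S[C:3]([O:8][CH2:2][CH:9]=[CH2:4])=[S:1])C1>>C1CC(S[C:3](=[O:8])[S:1][CH2:4][CH:9]=[CH2:2])C1`. C3 carries O8, S1 and a second sulfur. That second sulfur bears a four-membered carbon ring. O8 holds a three-carbon chain through C2, and the chain's double bond lies between C9 and C4. As drawn, S1-C4 forms and O8-C2 breaks; C3-O8 rises to a double bond, S1-C3 drops to a single bond, C2-C9 rises to a double bond and C9-C4 drops to a single bond. As drawn, from left to right, this step is a [3,3] rearrangement of an O-allylic thiono compound to the S-allylic thiolo compound, drawn as one step. At the saddle point the reacting atoms form a ring of six atoms, in a chair shape.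

Before anyone quotes a barrier for this saddle point, which kind of energy is meant, and which level? What happens to the number when either one changes? For all that follows, the level is ωB97M-V/def2-TZVP//B3LYP-D3(BJ)/def2-SVP in the gas phase, the energies are given in electronic energy and a barrier is counted from the reactant at its lowest located minimum, unless something else is named. The calculation starts from a barrier of 29.2 kcal/mol in electronic energy above the reactant at its lowest located minimum at ωB97M-V/def2-TZVP//B3LYP-D3(BJ)/def2-SVP in the gas phase.

What does zero-point energy do? With it, the saddle point carries a barrier of 27.9 kcal/mol in electronic energy with zero-point energy above the reactant at its lowest located minimum at ωB97M-V/def2-TZVP//B3LYP-D3(BJ)/def2-SVP in the gas phase. Put as a shift, going from electronic energy to electronic energy with zero-point energy at B3LYP-D3(BJ)/def2-SVP in the gas phase lowers the barrier, counted from the reactant at its lowest located minimum, by 1.3 kcal/mol. Enthalpy is the next kind to ask about, and here the climb comes out as a barrier of 27.6 kcal/mol in enthalpy above the reactant at its lowest located minimum at ωB97M-V/def2-TZVP//B3LYP-D3(BJ)/def2-SVP in the gas phase. As a shift, going from electronic energy to enthalpy at B3LYP-D3(BJ)/def2-SVP in the gas phase lowers the barrier, counted from the reactant at its lowest located minimum, by 1.6 kcal/mol.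

And free energy? The saddle point then stands at a barrier of 28.7 kcal/mol in free energy (harmonic, 1 atm) above the reactant at its lowest located minimum at ωB97M-V/def2-TZVP//B3LYP-D3(BJ)/def2-SVP in the gas phase. As a shift, going from electronic energy to free energy (harmonic, 1 atm) at B3LYP-D3(BJ)/def2-SVP in the gas phase moves the barrier, counted from the reactant at its lowest located minimum, by 0.5 kcal/mol: the two values count as about the same.

The soft vibrations need a closer look. The treatment of low modes after Grimme places each vibration's entropy between that of a harmonic oscillator and that of a free rotor, the nearer to the rotor the softer the vibration, and keeps zero-point energy and enthalpy harmonic. Treated this way, the saddle point has a barrier of 28.4 kcal/mol in free energy (low modes after Grimme, 1 atm) above the reactant at its lowest located minimum at ωB97M-V/def2-TZVP//B3LYP-D3(BJ)/def2-SVP in the gas phase. As a shift, going from electronic energy to free energy (low modes after Grimme, 1 atm) at B3LYP-D3(BJ)/def2-SVP in the gas phase moves the barrier, counted from the reactant at its lowest located minimum, by 0.8 kcal/mol: the two values count as about the same.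

What remains is the standard state. The harmonic treatment now comes to a barrier of 28.7 kcal/mol in free energy (harmonic, 1 M) above the reactant at its lowest located minimum at ωB97M-V/def2-TZVP//B3LYP-D3(BJ)/def2-SVP in the gas phase. The treatment of low modes comes to a barrier of 28.4 kcal/mol in free energy (low modes after Grimme, 1 M) above the reactant at its lowest located minimum at ωB97M-V/def2-TZVP//B3LYP-D3(BJ)/def2-SVP in the gas phase.

Does the level of theory move the number, with the structures held fixed? Level after level on the same structures (the saddle point and the minima on both sides, from B3LYP-D3(BJ)/def2-SVP), the barrier in electronic energy above the reactant at its lowest located minimum in the gas phase reads 24.6 kcal/mol at B3LYP-D3(BJ)/def2-SVP, 25.7 kcal/mol at B3LYP/6-31G(d), 27.6 kcal/mol at PBE0-D3(BJ)/def2-SVP, 31.5 kcal/mol at ωB97X-D/def2-SVP and 29.2 kcal/mol at ωB97M-V/def2-TZVP. How far does each of the others stand from the level that made the geometries? Taken in turn, with B3LYP-D3(BJ)/def2-SVP as the reference, B3LYP/6-31G(d)//B3LYP-D3(BJ)/def2-SVP gives a barrier, counted from the reactant at its lowest located minimum, that is 1.1 kcal/mol higher, in electronic energy in the gas phase. Next in the series, with B3LYP-D3(BJ)/def2-SVP as the reference, PBE0-D3(BJ)/def2-SVP//B3LYP-D3(BJ)/def2-SVP gives a barrier, counted from the reactant at its lowest located minimum, that is 3.0 kcal/mol higher, in electronic energy in the gas phase. For the last of them, with B3LYP-D3(BJ)/def2-SVP as the reference, ωB97X-D/def2-SVP//B3LYP-D3(BJ)/def2-SVP gives a barrier, counted from the reactant at its lowest located minimum, that is 6.9 kcal/mol higher, in electronic energy in the gas phase.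

Where does the step lead? The step has a -9.7 kcal/mol reaction energy in electronic energy between the minima at the two ends of the path at ωB97M-V/def2-TZVP//B3LYP-D3(BJ)/def2-SVP in the gas phase. The calculation also gives a -8.5 kcal/mol reaction energy in electronic energy between the minima at the two ends of the path at B3LYP-D3(BJ)/def2-SVP in the gas phase.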